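What happens to the bonds when this diazo compound meets this thiocarbonyl group, and how high is the climb?

Let us read the drawing before anything else: `C[C:4](C#N)=[N+:5]=[N-:8].C1CC[C:1](=[S:3])CC1>>C[C@@:4]1(C#N)[N:5]=[N:8][C:1]2(CCCCC2)[S:3]1`. Partner A is `C[C:4](C#N)=[N+:5]=[N-:8]`, which bears C4, N5 and N8, and partner B is `[S:3]=[C:1]1CCCCC1`, which bears C1 and S3. C4 carries a methyl group and a cyano group and is joined to N5, which in turn is joined to the end nitrogen N8. C1 is a member of a ring of six carbon atoms, with a methylene group of that ring on each side, and it is double-bonded to S3. As drawn, from left to right, this step is a 1,3-dipolar cycloaddition of a diazo compound to a thiocarbonyl group.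

Now compare the two sides of the drawing. C4-S3 forms and N8-C1 forms, so a new ring of five atoms closes, made up of C4, N5, N8, C1 and S3. C4-N5 drops to a single bond, and S3-C1 drops to a single bond.

One convention for what comes next: the bond orders are of Wiberg's kind, in the IAO basis and the charges are IAO charges, at B3LYP-D3(BJ)/def2-SVP. Several things remain open. Do the two new bonds grow at one pace, or does one run ahead? Which partner gives up electrons? What does it cost to bend each partner into shape? How high is the barrier, and where does the step end?

Take the geometry of the saddle point first. The optimised structure has C4-S3 at 2.51 Å and N8-C1 at 2.17 Å at the transition state, and it has a single imaginary frequency of 323i cm-1. The finished ring has a C4-S3 distance of 1.85 Å at the product end of the path and an N8-C1 distance of 1.47 Å.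

How far has each new bond come at the saddle point? C4-S3 has made 30% of its change in bond order at the transition state, and N8-C1 has made 33% of its change in bond order. Does one of them run ahead? N8-C1 and C4-S3 are about equally far along at the transition state, and along the path N8-C1 and C4-S3 change together. Where does this point lie between the two ends? The transition state is early, and along the path the bonds change in one stage.

Next, the direction of electron flow. Partner A has given up 0.10 e of charge at the transition state, and partner B has taken up 0.10 e of charge at the transition state.

Now we can turn to the energies. Unless something else is named, an energy here is an electronic energy at ωB97X-D/def2-TZVP on geometries from B3LYP-D3(BJ)/def2-SVP in the gas phase, and a barrier is counted from the complex of the two partners. The calculation gives a 15.0 kcal/mol barrier in electronic energy above the complex of the two partners at ωB97X-D/def2-TZVP//B3LYP-D3(BJ)/def2-SVP in the gas phase. And the price of bending each partner into shape? The electronic distortion energy of partner B at B3LYP-D3(BJ)/def2-SVP in the gas phase, 5.5 kcal/mol, is smaller than that of partner A, 15.7 kcal/mol. Finally, where does the step end? In the calculation it ends with a -25.1 kcal/mol reaction energy in electronic energy between the minima at the two ends of the path at ωB97X-D/def2-TZVP//B3LYP-D3(BJ)/def2-SVP in the gas phase.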